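The question: which bonds change in this step between which labelled atoms, what barrier does the calculation give it, and what can be allowed for on a next step of its class? Read off the drawing `C[c:7]1[n:3][n:9](-c2ccccc2Cl)[c:2](=O)[o:4]1>>C[C:7]#[N+:3][N-:9]c1ccccc1Cl.O=[C:2]=[O:4]`, a methyl group sits on C7, a chlorophenyl group on N9, and a carbonyl oxygen on C2. As drawn, from left to right, this step is a loss of carbon dioxide from a 1,3,4-oxadiazol-2(3H)-one to a nitrile imine.

The reactant `C[c:7]1[n:3][n:9](-c2ccccc2Cl)[c:2](=O)[o:4]1` is built on a five-membered ring of C7, N3, N9, C2 and O4. C7 is bonded to N3 and O4 in the ring and carries the methyl group outside it. N3 stands between C7 and N9 and bears no substituent. N9 carries the aryl group, a phenyl ring with a chlorine atom on the carbon next to the one attached to N9. C2 stands between N9 and O4, and its carbonyl oxygen lies outside the ring. O4 is the ring oxygen, with C2 and C7 as its two neighbours.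

Two bonds break, C7-O4 and N9-C2, and the ring is divided into two fragments. One fragment is `O=[C:2]=[O:4]`, in which C2-O4 rises to a double bond and C2 bears two doubly bonded oxygens. The other is `C[C:7]#[N+:3][N-:9]c1ccccc1Cl`, an open chain with C7-N3 drawn as a triple bond. In this chain, N3 has a formal positive charge and remains joined to N9, which has a formal negative charge.

The geometries come from B3LYP-D3(BJ)/def2-SVP; the barriers, electronic energies in the gas phase, count from the reactant at its lowest located minimum. 50.8 kcal/mol at B3LYP-D3(BJ)/def2-SVP, 48.8 kcal/mol at B3LYP-D3(BJ)/def2-TZVP: this step's barrier moves by -2.0 kcal/mol between the two. In its class, 54 steps computed alike, the same change comes to -2.6 kcal/mol in the median and to between -3.3 kcal/mol and -2.5 kcal/mol in eight of ten: this step lies over the upper end of that span. A next step of this class computed alike: its barrier at B3LYP-D3(BJ)/def2-SVP plus the class's median, give or take 0.7 kcal/mol, is what to expect at B3LYP-D3(BJ)/def2-TZVP: it held in eight of ten or more of these steps. This step's own sum, 48.2 kcal/mol, misses its barrier at B3LYP-D3(BJ)/def2-TZVP by 0.6 kcal/mol: within the allowance; that allowance is the span's longer side: a step can lie beyond the nearer end of the span and within the allowance; taken as it is, the barrier at B3LYP-D3(BJ)/def2-SVP misses that at B3LYP-D3(BJ)/def2-TZVP by 2.0 kcal/mol; this step is one of the 54 steps counted.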